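Two substituents sit next to the reacting atoms in `C[C:8]1=[C:2](c2ccccn2)[O:3][C:10](=[O:9])[C:1]1=[O:5]>>C[C:8]([C:2](c1ccccn1)=[O:3])=[C:1]=[O:5].[C-:10]#[O+:9]`: a methyl group on C8 and a pyridine ring on C2, bonded through the ring carbon adjacent to its nitrogen. The step drawn here, read from left to right, is a loss of carbon monoxide from a furan-2,3-dione to an alpha-oxoketene.

The reactant is a neutral five-membered ring made up of C8, C2, O3, C10 and C1, with O3 as its one ring oxygen. C8 and C2 are joined by the ring's carbon-carbon double bond. C10 stands between O3 and C1 and carries O9 in a carbonyl group, while C1, the neighbouring carbonyl carbon, carries O5 and is bonded to C8. Two bonds break, O3-C10 and C10-C1, and C10 leaves with O9 as carbon monoxide, drawn with a formal negative charge on C10 and a formal positive charge on O9. C10-O9 rises to a triple bond. No new bond joins two atoms that are unbonded in the reactant. The other product is an open chain: O3-C2 rises to a double bond, C8-C2 drops to a single bond, and C1-C8 rises to a double bond. In this molecule C8, C1 and O5 form the ketene unit, and C2, carrying O3 and the pyridine ring, is a ketone carbon bonded to C8.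

A reaction energy is the difference between the separate, relaxed molecules of the two sides; electronic energies in the gas phase are used throughout; the two levels differ in how the energy is computed, not in the structures: the geometries are those of B3LYP-D3(BJ)/def2-SVP. The reaction energy of this step is 23.9 kcal/mol at B3LYP/def2-SVP, 26.9 kcal/mol at B3LYP-D3(BJ)/def2-SVP: the reaction energy shifts by +3.0 kcal/mol. Over 350 counted steps of this class, the shift has a median of +3.0 kcal/mol, eight of ten from +2.6 kcal/mol to +3.2 kcal/mol; among those counted, this step lies inside that span. With a further step of this class in hand, add 3.0 kcal/mol to its reaction energy at B3LYP/def2-SVP to estimate the one at B3LYP-D3(BJ)/def2-SVP; 0.4 kcal/mol is the margin, that span's farthest reach from its median; the margin is on the shift between the two levels alone, not on how accurate either level is. Worked on this step, 23.9 kcal/mol plus 3.0 kcal/mol makes 26.9 kcal/mol: the value at B3LYP-D3(BJ)/def2-SVP, to the tenth. On the same geometries the more reliable ωB97M-V/def2-TZVP gives this step a reaction energy of +18.6 kcal/mol.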